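Bonds to make and break in `C[C:1](C)=[S+:4][O-:5].Clc1cccc([C:3]#[CH:8])c1>>C[C:1]1(C)[S:4][O:5][C:3](c2cccc(Cl)c2)=[CH:8]1`: C1-C8 and O5-C3 form, and no bond breaks outright. C1-S4 drops to a single bond. C8-C3 goes from the triple bond of the alkyne to the double bond of the ring. S4-O5 is drawn as a single bond on both sides.

The step drawn here, read from left to right, is a 1,3-dipolar cycloaddition of a sulfine (a thiocarbonyl oxide) to an alkyne.

Reading the atoms, for later. C1 carries two methyl groups and is double-bonded to S4. S4 bears the formal plus charge, and O5, bonded to S4, bears the formal minus charge. On the other partner, C3 carries the chlorophenyl ring, with the chlorine meta to the alkyne, and C8 is the alkyne end with the hydrogen on it. So the carbon end of the sulfine goes to the hydrogen-bearing alkyne carbon, and its oxygen end goes to the aryl-bearing one. The drawn product has a ring of five atoms: C1, S4, O5, C3 and C8. C1 now has four single bonds, the double bond of the ring lies between C3 and C8, and the formal charges are gone.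

Still open for these notes: the place of the transition state and the sequence of C1-C8 and O5-C3.

Conventions, said once. For the energies, unless the sentence names something else, read every energy as electronic energy at B3LYP-D3(BJ)/def2-SVP in the gas phase and every barrier as measured from the complex of the two partners. For the bonds, the charges are IAO charges and the bond orders are of Wiberg's kind, in the IAO basis.

Where does the transition state lie? The transition state lies at 31% of the stretch of the path in which the bonds change. C1-C8 and O5-C3 are the two bonds to read at that spot: 31% into the stretch of the path in which the bonds change, the electronic energy at B3LYP-D3(BJ)/def2-SVP in the gas phase stands at 22.5 kcal/mol above the complex of the two partners; C1-C8 is 2.07 Å long (bond order 0.42), O5-C3 is 2.42 Å long (0.21).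

How high is the climb? The calculation gives a barrier that comes to 22.5 kcal/mol above the complex of the two partners, in electronic energy at B3LYP-D3(BJ)/def2-SVP in the gas phase. Beside it goes a barrier that comes to 30.4 kcal/mol above the complex of the two partners, in electronic energy at ωB97M-V/def2-TZVP//B3LYP-D3(BJ)/def2-SVP in the gas phase.

Which of the two new bonds has come further at the saddle point? C1-C8 is further along than O5-C3 at the transition state. And is the transition state early or late? Early or late is judged here by the bond orders: on average the two forming bonds have come 31% of their way at the transition state (early under 40%, late over 60%), which makes it early; the place on the way, in per cent of the stretch, is a second measure.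

Do C1-C8 and O5-C3 change together or one after the other? Along the path C1-C8 changes before O5-C3. Where along the stretch does each reach its midpoint? C1-C8 is half changed at 36% of the stretch of the path in which the bonds change, and O5-C3 is half changed at 61% of that stretch. The path has a single stage.

Now look at C1-C8 and O5-C3 again: 98% into the stretch of the path in which the bonds change, the electronic energy at B3LYP-D3(BJ)/def2-SVP in the gas phase stands at 31.5 kcal/mol below the complex of the two partners; C1-C8 is 1.54 Å long (bond order 0.98), O5-C3 is 1.49 Å long (0.96). The point at 98% of that stretch is not the path's end: its energy stands 19.0 kcal/mol above the minimum at the product end of the path. The step comes to a reaction energy of -50.5 kcal/mol between the minima at the two ends of the path, in electronic energy at B3LYP-D3(BJ)/def2-SVP in the gas phase. The def2-SVP basis is too small for the bonds of oxidised sulfur. This step's reaction energy is better taken from ωB97M-V/def2-TZVP, which on the same geometries gives -42.0 kcal/mol.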